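`[O:2]=[CH:9][C:5]#[C:8][C:3]#[CH:6]`

Six atoms carry every change in this step: O2, C9, C5, C8, C3 and C6, and at the saddle point they form a ring of six atoms. The starting molecule `[O:2]=[CH:9][C:5]#[C:8][C:3]#[CH:6]` is an open chain. The aldehyde oxygen O2 stands at one end, double-bonded to C9; the terminal alkyne carbon C6 stands at the other. Between them lie two triple bonds, C5-C8 and C3-C6, joined through the single bond C8-C3.

What has to happen for the chain to become `[O:2]1[CH:6]=[C:3]=[C:8]=[C:5]=[CH:9]1`? One bond is new: O2-C6 forms, and with it the chain closes on itself. The other five bonds all change their order as drawn. O2-C9 drops to a single bond. C9-C5 rises to a double bond. C5-C8 goes from triple to double, C8-C3 rises to a double bond, and C3-C6 goes from triple to double. The product as drawn holds four cumulated double bonds between C9 and C6.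

A sceptic asks next what a barrier for this closure means before any number is quoted. From which point is it counted, in which kind of energy, and on whose geometries? The convention has to be fixed: what follows is electronic energy at B3LYP-D3(BJ)/def2-SVP in the gas phase wherever nothing else is named, with each barrier counted from the minimum at the reactant end of the path. The saddle point and the minima on both sides were optimised there, and every other level is a single point on those structures.

How high is the barrier at the geometry's own level, and what lies at the far end of the path? The calculation finds a barrier of 62.9 kcal/mol in electronic energy above the minimum at the reactant end of the path at B3LYP-D3(BJ)/def2-SVP in the gas phase. The ring product comes with a reaction energy of 44.8 kcal/mol in electronic energy between the minima at the two ends of the path at B3LYP-D3(BJ)/def2-SVP in the gas phase.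

What does the dispersion term contribute to that number? Leaving it out yields a barrier of 64.9 kcal/mol in electronic energy above the minimum at the reactant end of the path at B3LYP/def2-SVP//B3LYP-D3(BJ)/def2-SVP in the gas phase, and at B3LYP-D3(BJ)/def2-SVP, in electronic energy, the D3(BJ) dispersion term lowers the barrier, counted from the minimum at the reactant end of the path, by 1.9 kcal/mol. The reaction energy is then a reaction energy of 46.5 kcal/mol in electronic energy between the minima at the two ends of the path at B3LYP/def2-SVP//B3LYP-D3(BJ)/def2-SVP in the gas phase.

What do the two remaining levels say of the same structures? The next one returns a barrier of 67.1 kcal/mol in electronic energy above the minimum at the reactant end of the path at M06-2X/def2-TZVP//B3LYP-D3(BJ)/def2-SVP in the gas phase. As for the shift, going from B3LYP-D3(BJ)/def2-SVP to M06-2X/def2-TZVP//B3LYP-D3(BJ)/def2-SVP, in electronic energy in the gas phase, raises the barrier, counted from the minimum at the reactant end of the path, by 4.2 kcal/mol. For the product it has a reaction energy of 45.7 kcal/mol in electronic energy between the minima at the two ends of the path at M06-2X/def2-TZVP//B3LYP-D3(BJ)/def2-SVP in the gas phase.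

And the last level? Its product end stands at a reaction energy of 42.8 kcal/mol in electronic energy between the minima at the two ends of the path at ωB97M-V/def2-TZVP//B3LYP-D3(BJ)/def2-SVP in the gas phase. The saddle point has a barrier of 62.7 kcal/mol in electronic energy above the minimum at the reactant end of the path at ωB97M-V/def2-TZVP//B3LYP-D3(BJ)/def2-SVP in the gas phase. Against the geometry's own level, going from B3LYP-D3(BJ)/def2-SVP to ωB97M-V/def2-TZVP//B3LYP-D3(BJ)/def2-SVP, in electronic energy in the gas phase, moves the barrier, counted from the minimum at the reactant end of the path, by 0.2 kcal/mol, which counts as about the same.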